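`C[SiH:2](C)[C@H:9]1[CH:1]=[CH:8][CH:5]=[C:7]1c1cccc(Cl)c1`

Si2-C1 has to be made and Si2-C9 has to be broken in the reaction `C[SiH:2](C)[C@H:9]1[CH:1]=[CH:8][CH:5]=[C:7]1c1cccc(Cl)c1>>C[SiH:2](C)[C@@H:1]1[CH:9]=[C:7](c2cccc(Cl)c2)[CH:5]=[CH:8]1`. As drawn, from left to right, this step is a [1,5]-sigmatropic shift of a silyl group around a cyclopentadiene ring.

What is the reactant? It is a ring of five carbon atoms, running C9, C1, C8, C5, C7 and closed by the single bond from C7 to C9. C9 is the one saturated ring atom. It bears one hydrogen and the silyl group, whose silicon atom Si2 carries two methyl groups and a hydrogen of its own. The other four ring atoms share two double bonds, C1-C8 and C5-C7, joined through the single bond C8-C5.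

What sits at the reacting carbons? C1, C8 and C5 each bear one hydrogen. C7 bears none; it carries a chlorophenyl group, with the chlorine meta to the bond that links the benzene ring to C7. C1 and C7 are the two ring neighbours of C9, so the silyl-bearing carbon has a hydrogen-bearing carbon on one side and the aryl-bearing carbon on the other.

Which bonds of the ring change? C9-C7 rises to a double bond, and C8-C5 rises to a double bond. C1-C8 drops to a single bond, and C5-C7 drops to a single bond. All five ring carbons stay joined in one ring.

What is new in the product `C[SiH:2](C)[C@H:1]1[CH:8]=[CH:5][C:7](c2cccc(Cl)c2)=[CH:9]1`? C1 is now the saturated ring atom, bearing Si2 and one hydrogen. C9 now stands between that carbon and C7, the carbon with the chlorophenyl group.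

Electronic energies in the gas phase, barriers from the reactant at its lowest located minimum; both levels on geometries from B3LYP-D3(BJ)/def2-SVP. The barrier of this step: 15.1 kcal/mol at B3LYP-D3(BJ)/def2-SVP; 13.1 kcal/mol at ωB97M-V/def2-TZVP; the move, -2.0 kcal/mol. In its class, 212 steps computed alike, the same change comes to -1.7 kcal/mol in the median and to between -2.6 kcal/mol and -1.3 kcal/mol in eight of ten: this step lies inside that span. Add the class's median to a barrier at B3LYP-D3(BJ)/def2-SVP: in eight of ten or more of these steps the sum lay within 0.9 kcal/mol of the barrier at ωB97M-V/def2-TZVP; on a next step of the class allow for as much. For this step the sum is 13.4 kcal/mol and the barrier at ωB97M-V/def2-TZVP 13.1 kcal/mol: 0.3 kcal/mol apart, within the allowance.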